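Take a look at the two partners before anything else, and read them group by group. In `CC[C:7](C)=[N+:6]=[N-:8]` the carbon C7 carries an ethyl group and a methyl group. It is double-bonded to N6, which is joined to the terminal nitrogen N8. As drawn, N6 has the formal positive charge and N8 the formal negative charge. In `CC(=O)OC[C:4]#[C:3]C` you have a triple bond between C3 and C4. C3 carries a methyl group, and C4 carries a methylene group whose oxygen belongs to the ester group.

Now the whole reaction as drawn: `CC[C:7](C)=[N+:6]=[N-:8].CC(=O)OC[C:4]#[C:3]C>>CC[C@:7]1(C)[N:6]=[N:8][C:3](C)=[C:4]1COC(C)=O`. What kind of step is this? The step drawn here, read from left to right, is a 1,3-dipolar cycloaddition of a diazo compound to an alkyne.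

Read the labels on the right-hand side with care. C7-C4 forms and N8-C3 forms, so two new bonds close a ring of five atoms: C7, N6, N8, C3 and C4. Notice the pairing. The terminal nitrogen N8 is joined to C3, the carbon with the methyl group, and C7 is joined to C4, the carbon with the methylene group. In the drawing, C7-N6 drops to a single bond and C4-C3 drops to a double bond. The ring as drawn holds one double bond between the two nitrogens and one between C3 and C4. C7 keeps its ethyl and methyl groups and is a stereocentre on the right-hand side.

For the numbers ahead, unless something else is named, barriers are counted from the complex of the two partners and given in electronic energy, in the gas phase, at B3LYP-D3(BJ)/def2-SVP. By bond order is meant the Wiberg bond order in the IAO basis, by charge the IAO charge.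

Now turn to the path, and keep your eye on the atom pairs C7 and C4, and N8 and C3. 3% of the way along the stretch of the path in which the bonds change, the electronic energy at B3LYP-D3(BJ)/def2-SVP in the gas phase lies 10.5 kcal/mol above the complex of the two partners; C7-C4 measures 2.66 Å (bond order 0.06), N8-C3 measures 2.62 Å (0.06).

Where does the transition state lie? The transition state lies at 33% of the stretch of the path in which the bonds change.

How high does it stand? The climb comes out as a 16.2 kcal/mol barrier in electronic energy above the complex of the two partners at B3LYP-D3(BJ)/def2-SVP in the gas phase, beside a 17.2 kcal/mol barrier in electronic energy above the complex of the two partners at ωB97M-V/def2-TZVP//B3LYP-D3(BJ)/def2-SVP in the gas phase.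

How far have the two forming bonds come there? The two forming bonds have made 24% of their change in bond order at the transition state, on average: by that measure (under 40% early, over 60% late) it is early; where it lies on the way, in per cent of the stretch, is another measure. The path runs in one stage.

Now return to C7-C4 and N8-C3 and read them at the saddle point. 33% of the way along the stretch of the path in which the bonds change, the electronic energy at B3LYP-D3(BJ)/def2-SVP in the gas phase lies 16.2 kcal/mol above the complex of the two partners; C7-C4 measures 2.32 Å (bond order 0.26), N8-C3 measures 2.30 Å (0.24).

The point at 33% of that stretch is not the path's end: its energy stands 66.7 kcal/mol above the minimum at the product end of the path. The whole step has a reaction energy of -50.5 kcal/mol in electronic energy between the minima at the two ends of the path at B3LYP-D3(BJ)/def2-SVP in the gas phase.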